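Which bonds have to be made and broken in `CCOC(=O)/[CH:6]=[CH:4]/[CH:3]=[CH:5]\[CH:2]=[C:7]=O>>CCOC(=O)[C@@H:6]1[CH:4]=[CH:3][CH:5]=[CH:2][C:7]1=O`, named by their atom labels? The step drawn here, read from left to right, is a six-electron ring closure of a dienylketene to a cyclohexa-2,4-dienone.

One new bond has to be made: C7-C6, between the ketene carbon and the alkene carbon that bears the ester group. The drawn structures show no bond that breaks outright. Every other change is a change of bond order along the chain.

What does the reactant hold at its reacting atoms? An open chain of six carbons runs from C6 to C7. C6 bears the ethyl ester group and one hydrogen. C4, C3, C5 and C2 each bear one hydrogen. C7 bears no hydrogen and is doubly bonded to both C2 and its oxygen. The C4-C6 double bond is drawn with the ester group and C3 on opposite sides. The C3-C5 double bond is drawn with C4 and C2 on the same side.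

Which bond orders change along the chain? C4-C6 drops to a single bond and C3-C4 rises to a double bond. C5-C3 drops to a single bond and C2-C5 rises to a double bond. C7-C2 drops to a single bond.

What is new in the product? C7-C6 closes a six-membered ring. C7 is now a ring ketone carbon that keeps its oxygen, and C6 is a saturated stereocentre that bears the ester group and one hydrogen.

What shape does the saddle point take? The transition state between these two structures has the ester carbonyl group s-cis to the reacting C4-C6 double bond.

Gas phase, electronic energies, barriers from the reactant at its lowest located minimum; the geometries come from B3LYP-D3(BJ)/def2-SVP. This step's barrier reads 11.1 kcal/mol at B3LYP-D3(BJ)/def2-SVP and 13.8 kcal/mol at ωB97M-V/def2-TZVP, a move by +2.7 kcal/mol. Of its class 66 steps are computed alike: for them that move has a median of +2.7 kcal/mol, and eight of ten lie between +2.2 kcal/mol and +3.2 kcal/mol: this step lies inside that span. A next step of this class computed alike: its barrier at B3LYP-D3(BJ)/def2-SVP plus the class's median, give or take 0.5 kcal/mol, is what to expect at ωB97M-V/def2-TZVP: it held in eight of ten or more of these steps. For this step too the sum came within the allowance: 13.8 kcal/mol, 0.0 kcal/mol from its barrier at ωB97M-V/def2-TZVP; with nothing added the two barriers lie 2.7 kcal/mol apart; this step is itself among the 66 steps counted.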